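Start with what sits on the reacting atoms in `COC[C:6]([O:4][CH2:8][CH:2]=[CH2:1])=[CH2:3]>>COC[C:6](=[O:4])[CH2:3][CH2:1][CH:2]=[CH2:8]`. On the left, C6 carries the methoxymethyl group, the oxygen O4 and a double bond out to the methylene end C3. O4 is joined on its other side to the methylene carbon C8, and C8 is joined to C2, which bears one hydrogen and a double bond to the methylene end C1. What do you have, then? An ether oxygen with a vinyl arm on one side and an allyl group on the other. Walk along the atoms and you read an open chain of six: C3, C6, O4, C8, C2, C1, with a double bond at each end.

Now the right-hand side. What is joined to C1 there? C3, so the two ends of that chain are linked. And where is O4? It stands on C6 alone, as the ketone oxygen. Read the product `[CH2:8]=[CH:2][CH2:1][CH2:3][C:6](=[O:4])COC` outward from C6 and you pass C3, C1, C2 and C8, an unbranched arm of four carbons ending in a double bond. So one carbon-carbon bond forms, C3-C1, and one carbon-oxygen bond breaks, O4-C8. What happens to the double bonds? C3-C6 drops to a single bond while C6-O4 rises to a double bond, and at the other end C2-C1 drops to a single bond while C8-C2 rises to a double bond. And the methoxymethyl group? None of its bonds changes as drawn, and it stays on C6. In the calculation the reacting atoms form a ring of six atoms at the transition state, in a chair.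

Each number in a solvent rests on single points at the gas-phase geometries, in electronic energy at B3LYP-D3(BJ)/def2-SVP, and is set against the gas phase; the barrier is counted from the minimum at the reactant end of the path; up to 0.5 kcal/mol counts as about the same. For this rearrangement the calculation finds a barrier of 25.8 kcal/mol in the gas phase. Acetonitrile lowers the barrier by 1.4 kcal/mol in the conductor-like model and lowers it by 1.3 kcal/mol in SMD. Toluene lowers the barrier by 0.8 kcal/mol in the conductor-like model and lowers it by 0.9 kcal/mol in SMD. Of the two solvents in the conductor-like model, acetonitrile gives the lower barrier, by 0.6 kcal/mol. Charges are IAO charges. The labelled atoms are C3, C6, O4, C8, C2 and C1 of the chain as drawn: C3-C1 forms, O4-C8 breaks, C6-O4 and C8-C2 each rise to a double bond, and C3-C6 and C2-C1 each drop to a single bond. At the transition state the labelled atoms bear about as much charge, signs aside, as at the reactant end of the path. Take 100 steps computed alike whose labelled atoms bear about as much charge, signs aside, at the transition state: acetonitrile in the conductor-like model lowers the barrier in 51 of them, leaves it about the same in 33 and raises it in 16; this step is among the 51 with the lower barrier; in SMD acetonitrile lowers this step's barrier.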